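`CS[C:9](=[S:1])[O:3][c:2]1ccccc1-c1cccc(C#N)c1`

The bond to make is C2-S1 and the bond to break is C2-O3, in `CS[C:9](=[S:1])[O:3][c:2]1ccccc1-c1cccc(C#N)c1>>CS[C:9]([S:1][c:2]1ccccc1-c1cccc(C#N)c1)=[O:3]`. The step drawn here, read from left to right, is a 1,3 shift of an aryl group from oxygen to sulfur in O-aryl thiono compounds.

Left side: a thiocarbonyl compound built around C9. This carbon has three partners: S1 through a double bond, O3 through a single bond, and the sulfur of a methylthio group through a single bond. S1 is a terminal atom here, bonded to C9 alone. O3 bridges C9 and the aryl group, and its second single bond runs to C2.

The aryl group consists of two benzene rings joined by one carbon-carbon bond. C2 belongs to the ring bonded to O3, and its ring neighbour on one side carries the link to the other ring, an ortho relationship. The other ring bears a cyano group meta to that link. C2 has no hydrogen: its three partners on the left side are O3 and its two ring neighbours.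

Right side: a carbonyl compound, with C9 now bearing two sulfur atoms and one oxygen atom. O3 is the terminal atom, bonded to C9 alone. O3-C9 rises to a double bond, and C9-S1 drops to a single bond. S1 is the bridge now, with single bonds to C9 and C2. On this side, C2 has S1 and its two ring neighbours as partners.

By reaction energy is meant the difference between the reactant and the product, each at its lowest located minimum; both levels are run on one set of geometries, from B3LYP-D3(BJ)/def2-SVP; the comparison is of electronic energies in the gas phase. The reaction energy of this step is -12.2 kcal/mol at B3LYP-D3(BJ)/def2-SVP, -13.0 kcal/mol at ωB97M-V/def2-TZVP; the shift is -0.8 kcal/mol. Over 253 counted steps of this class, the median shift is -1.4 kcal/mol and eight of ten fall between -1.9 kcal/mol and -1.0 kcal/mol; this step is among those counted and lies over that span. For a further step in this class, take 1.4 kcal/mol off the value at B3LYP-D3(BJ)/def2-SVP, and the result estimates that step's reaction energy at ωB97M-V/def2-TZVP, allowing 0.5 kcal/mol, as far as that span reaches from the median; the margin is on the shift between the two levels alone, not on how accurate either level is. On this step: -12.2 kcal/mol less 1.4 kcal/mol gives -13.6 kcal/mol; the calculation at ωB97M-V/def2-TZVP has -13.0 kcal/mol, 0.6 kcal/mol away, outside the margin; if the 1.4 kcal/mol is left out, the gap comes to 0.8 kcal/mol.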